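The 4-fluorophenyl member is `C[N+:8](C)([O-:2])[CH2:9]/[CH:6]=[CH:1]/c1ccc(F)cc1>>C[N:8](C)[O:2][C@H:1](c1ccc(F)cc1)[CH:6]=[CH2:9]`, and the 4-cyanophenyl member is `C[N+:8](C)([O-:2])[CH2:9]/[CH:6]=[CH:1]/c1ccc(C#N)cc1>>C[N:8](C)[O:2][C@@H:1](c1ccc(C#N)cc1)[CH:6]=[CH2:9]`. One class holds both reactions shown: taken from left to right as drawn, either one is a [2,3]-Meisenheimer rearrangement of an allylic amine oxide.

The single change between the two structures is the group on C1: a 4-fluorophenyl group in the 4-fluorophenyl member, a 4-cyanophenyl group in the 4-cyanophenyl member. On the left-hand side of each reaction stands one neutral molecule with two formal charges, positive on N8 and negative on O2. N8 bears two methyl groups, O2 and the methylene carbon C9; C9 is bonded to C6, and a double bond joins C6 to C1. On the right-hand side stands one molecule with no formal charges. O2 links N8 to C1, C1 bears a hydrogen, the aryl group and C6, and C9 is a terminal methylene carbon doubly bonded to C6. The right-hand side has the C1-O2 bond, which the left-hand side lacks, and the C9-N8 bond is gone. C1-C6 drops to a single bond, and C6-C9 rises to a double bond. On both sides the aryl ring stands directly on C1, an atom whose bonds change. The fluorine atom or the cyano group that tells the two members apart stands further off, at the ring position opposite the ring carbon bonded to C1, on neither side on an atom whose bonds change.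

The reaction energies compared are electronic ones, for the gas phase; right-hand side less left-hand side, taken between the reactant and the product, each at its lowest located minimum: that is either member's reaction energy; at neither level is a structure relaxed again: reactants and products stand as optimised at B3LYP-D3(BJ)/def2-SVP; reaction energies are ranked with their signs, the more negative being the lower, and not ranked at 1.0 kcal/mol or less apart. At B3LYP/def2-SVP the reaction energy of the 4-fluorophenyl member is -13.5 kcal/mol and that of the 4-cyanophenyl member -12.1 kcal/mol; the two differ by 1.4 kcal/mol, with the 4-fluorophenyl member the lower. The 4-fluorophenyl member's reaction energy at B3LYP-D3(BJ)/def2-SVP amounts to -12.4 kcal/mol, the 4-cyanophenyl member's to -11.5 kcal/mol; the two differ by 0.9 kcal/mol: too close to call. Subtracting the 4-fluorophenyl member's reaction energy from the 4-cyanophenyl member's gives the energy of a formal exchange: the 4-cyanophenyl member's reaction forwards, the 4-fluorophenyl member's backwards. From B3LYP/def2-SVP to B3LYP-D3(BJ)/def2-SVP, +1.1 kcal/mol is the shift of the 4-fluorophenyl member's reaction energy and +0.6 kcal/mol that of the 4-cyanophenyl member's; the difference reads +1.4 kcal/mol at B3LYP/def2-SVP and +0.9 kcal/mol at B3LYP-D3(BJ)/def2-SVP and so changes by 0.5 kcal/mol. From 31 reactions of this class 40 pairs were formed and counted: signs aside, the median is 1.2 kcal/mol for a reaction energy's shift and 0.6 kcal/mol for a difference's change, and 1.2 kcal/mol bounds the change in eight pairs out of ten; 22 pairs can be ranked at B3LYP/def2-SVP, and at B3LYP-D3(BJ)/def2-SVP the ranking is unchanged in 18, reversed in none and lost, as too close, in 4; this pair is part of that count. For one more pair from the class, estimate the difference at B3LYP-D3(BJ)/def2-SVP by the one at B3LYP/def2-SVP; eight times out of ten the two lie within 1.2 kcal/mol; the ranking is kept in 18 of 22 ranked pairs; single reaction energies are shifted at least twice as much, 1.2 kcal/mol against 0.6 kcal/mol in the median; what is measured is the change of level, not the error of either level. This pair: a change of 0.5 kcal/mol in the difference, within the 1.2 kcal/mol that covers eight pairs in ten; and a ranking is possible at B3LYP/def2-SVP (the 4-fluorophenyl member lower) but not at B3LYP-D3(BJ)/def2-SVP.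

How often such an estimate holds was counted on some computed cases of the class; for further cases it may hold less often.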